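Exam question: for the step `COC(=O)C[N+:5](=[CH2:4])[O-:2].COC(=O)O[CH:3]=[CH2:6]>>COC(=O)C[N:5]1[CH2:4][CH2:6][C@H:3](OC(=O)OC)[O:2]1`, follow the path from the reactant end to the product end and state where the transition state lies and how high the barrier stands.

Two bonds have to be made, C4-C6 and O2-C3. Neither exists on the left, where the two molecules are still apart. In the same step C4-N5 drops to a single bond, and C6-C3 drops to a single bond. The step drawn here, read from left to right, is a 1,3-dipolar cycloaddition of a nitrone to an alkene.

The structures show what each atom brings. In the nitrone, N5 carries the formal positive charge and O2 the formal negative charge. C4 is the methylene end, joined to N5 by the double bond, and N5 also bears the chain with the methyl ester group. In the alkene, C3 bears the methoxycarbonyloxy group and C6 is the methylene end. C4 is joined to C6 and O2 to C3, so a ring closes: N5, C4, C6, C3 and O2 make up a ring of five atoms in the drawn product. N5-O2 is drawn single on both sides and stays in that ring. The ester chain stays on N5, the methoxycarbonyloxy group stays on C3, and the formal charges are gone on the right. The path taken here is the endo one. For this step, the path has a single stage.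

For the energies, unless something else is named, an energy here is an electronic energy at B3LYP-D3(BJ)/def2-SVP in the gas phase and a barrier is counted from the complex of the two partners. For the bonds, the bond orders are of Wiberg's kind, in the IAO basis.

Where along the path does the transition state lie, and how do C4-C6 and O2-C3 stand there? Once 44% of the stretch of the path in which the bonds change lies behind, the electronic energy at B3LYP-D3(BJ)/def2-SVP in the gas phase has come to 12.6 kcal/mol above the complex of the two partners; C4-C6 measures 2.16 Å (bond order 0.41), O2-C3 measures 2.16 Å (0.31).

How high is the barrier? The calculation gives a 12.6 kcal/mol barrier in electronic energy above the complex of the two partners at B3LYP-D3(BJ)/def2-SVP in the gas phase. Beside it stands a 16.1 kcal/mol barrier in electronic energy above the complex of the two partners at ωB97M-V/def2-TZVP//B3LYP-D3(BJ)/def2-SVP in the gas phase.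

Is this transition state early or late? At the transition state the two forming bonds stand, on average, at 36% of their change in bond order; under 40% counts as early and over 60% as late, so it is early; the per cent of the stretch measures something else, the place on the way.

How do C4-C6 and O2-C3 stand towards the close of the stretch in which the bonds change? Once 97% of the stretch of the path in which the bonds change lies behind, the electronic energy at B3LYP-D3(BJ)/def2-SVP in the gas phase has come to 24.5 kcal/mol below the complex of the two partners; C4-C6 measures 1.58 Å (bond order 0.97), O2-C3 measures 1.56 Å (0.88).

From the point at 97% of that stretch the energy has 6.8 kcal/mol yet to fall to the minimum at the product end of the path. The step has a reaction energy that comes to -31.3 kcal/mol in electronic energy between the minima at the two ends of the path at B3LYP-D3(BJ)/def2-SVP in the gas phase.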